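What can be said about this barrier before anything is computed for this molecule? Start with the drawings and see how much they give.

The reactant is `C/[C:7](N)=[C:5](/C)[CH2:6][CH:2]=O`. Here C7 carries an amino group and a methyl group and is double-bonded to C5. C5 carries its own methyl group and the methylene carbon C6, and C6 holds the aldehyde carbon C2. The product is `C[C@@:7](N)([CH:2]=O)[C:5](C)=[CH2:6]`. Now C2 sits on C7, which has four single bonds, and C6 is a terminal methylene carbon double-bonded to C5. Reading the two side by side: C7-C2 forms and C6-C2 breaks. C6-C5 rises to a double bond, and C7-C5 drops to a single bond. So the formyl group moves from one end of the three-carbon unit C6, C5, C7 to the other end, and the double bond moves the opposite way. The reacting atoms C2, C6, C5 and C7 form a ring of four atoms at the transition state.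

That is what the structures give by themselves. For a number I need relatives of this reaction. By what are they picked, and how many are there?

The members of the class share this much: C7-C2 forms, C6-C2 breaks, and C6-C5 and C7-C5 change their bond order, from one reactant molecule, in the RGD1 data set, computed anew at B3LYP-D3(BJ)/def2-SVP. Nothing else is shared by rule. The numbers of the class are counted over 55 of the reactions of this class from the RGD1 data set that we have computed anew, each with a path of our own that joins its two ends.

Convention for my later self, before the energies start: what follows is electronic energy at ωB97M-V/def2-TZVP on geometries from B3LYP-D3(BJ)/def2-SVP in the gas phase wherever nothing else is named, with each barrier counted from the minimum at the reactant end of the path.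

How high do these relatives sit? The anchor is a median barrier of the class of 66.0 kcal/mol in electronic energy above the minimum at the reactant end of the path. The spread around it is marked at one side by a 10th-percentile barrier of the class of 47.8 kcal/mol and at the other side by a 90th-percentile barrier of the class of 89.3 kcal/mol.

What does that yield for my molecule? In the test with this case held back, the class card's estimate of 66.2 kcal/mol for the barrier in electronic energy above the minimum at the reactant end of the path at ωB97M-V/def2-TZVP//B3LYP-D3(BJ)/def2-SVP in the gas phase, made without this reaction, came out 2.4 kcal/mol too high. How far can such an estimate be trusted at all? The count over the set gives a mean absolute error of 13.1 kcal/mol for the card's own estimate of the barrier in electronic energy (the median of the other members), each member left out in turn.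

Now the molecule's own calculation. The saddle point for the formyl shift comes with a barrier of 63.8 kcal/mol in electronic energy above the minimum at the reactant end of the path at ωB97M-V/def2-TZVP//B3LYP-D3(BJ)/def2-SVP in the gas phase. Going through to the product costs a reaction energy of 6.2 kcal/mol in electronic energy between the minima at the two ends of the path at ωB97M-V/def2-TZVP//B3LYP-D3(BJ)/def2-SVP in the gas phase. On where the saddle point lies along the path, the saddle point is central.

The lengths come next, and the same game can be played with them. Where do the two changing bonds stand at the saddle points of the relatives? The set has a median C7-C2 length of 1.96 Å at the transition states of the class and a median C6-C2 length of 1.94 Å. For the forming bond, the class card's estimate of 1.95 Å for C7-C2 at the transition state, made without this reaction, came out 0.08 Å too short. For the breaking bond, the class card's estimate of 1.94 Å for C6-C2 at the transition state, made without this reaction, came out 0.09 Å too short. And how do the two distances to C2 compare in the optimised saddle point of this molecule itself? There, C7-C2 at the transition state, 2.03 Å, and C6-C2, 2.03 Å, are about the same.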